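`CC[S+:5]([CH2:8][CH3:9])[CH-:3]c1ccc(C#N)cc1`

The bonds to make and break are H9-C3, H9-C9 and C8-S5, in this reaction: `CC[S+:5]([CH2:8][CH3:9])[CH-:3]c1ccc(C#N)cc1>>[CH2:9]=[CH2:8].CC[S:5][CH2:3]c1ccc(C#N)cc1`. The step drawn here, read from left to right, is an alpha',beta elimination of a free sulfonium ylide over five centres, the ylide carbon taking the beta hydrogen, giving an alkene and a sulfide. The reactant `CC[S+:5]([CH-:3]c1ccc(C#N)cc1)[CH2:8][CH3:9]` is a sulfonium ylide with two ethyl groups on sulfur. S5 carries a formal positive charge and is bonded to three carbons: C3, C8 and the methylene carbon of the other ethyl group. C3 carries a formal negative charge and bears one hydrogen and a benzene ring, and that ring has a cyano group para to C3. C8 is the methylene carbon of the ethyl group that reacts, bonded to S5 and to C9. C9 is the methyl carbon of that group, and H9 is one of its three hydrogens. H9-C9 breaks and H9-C3 forms, and C8-S5 breaks in the same step. C9-C8 rises to a double bond, which gives ethene, `[CH2:9]=[CH2:8]`. The other product is the sulfide `CC[S:5][CH2:3]c1ccc(C#N)cc1`, in which C3 bears the former H9 as its new second hydrogen and S5, now neutral, is bonded to two carbons. In this class one molecule passes through the saddle point; its barriers here are measured from the reactant at its lowest located minimum, at B3LYP-D3(BJ)/def2-SVP, on that level's own geometries and harmonic frequencies, the gas ideal at 1 atm, 298.15 K. Three terms lead from the electronic barrier to the free energy of activation: zero-point energy, thermal enthalpy, and minus the temperature times the entropy, each as a change. This step's barrier: 15.8 kcal/mol in electronic energy, 13.7 kcal/mol in free energy; the correction is -2.1 kcal/mol. Four in five corrections among 62 counted steps of this class fall between -2.4 kcal/mol and -1.3 kcal/mol; the median is -1.9 kcal/mol; the step told here lies inside that range. The electronic barrier of a further step, lowered by 1.9 kcal/mol, estimates the barrier in free energy; the margin, 0.6 kcal/mol, was enough for at least four in five counted steps. For this step the median correction gives 13.9 kcal/mol, the computed barrier 13.7 kcal/mol: a gap of 0.2 kcal/mol, inside the margin. B3LYP-D3(BJ)/def2-SVP puts this step's electronic barrier too low: on the same geometries ωB97M-V/def2-TZVP gives 25.4 kcal/mol.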